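`Cl/[CH:8]=[CH:3]\[CH:2]=[CH2:6].c1csc([CH:9]=[O:1])c1`

Chlorine sits on C8, one end of the diene `[CH2:6]=[CH:2]/[CH:3]=[CH:8]\Cl`, and chlorine and C2 stand cis across C3-C8; the other end, C6, is a methylene end with no substituent. The partner `[O:1]=[CH:9]c1cccs1` is an aldehyde: its carbonyl carbon C9 bears one hydrogen and a thiophene ring, joined through the ring carbon next to sulfur, and its carbonyl oxygen O1 bears no substituent. As drawn, the reaction is `Cl/[CH:8]=[CH:3]\[CH:2]=[CH2:6].c1csc([CH:9]=[O:1])c1>>Cl[C@@H:8]1[CH:3]=[CH:2][CH2:6][C@@H:9](c2cccs2)[O:1]1`. As drawn, from left to right, this step is a hetero-Diels-Alder reaction of a diene with a heterodienophile. The diene is the four-carbon chain C8, C3, C2, C6, with double bonds C3-C8 and C6-C2 joined by the single bond C2-C3, and the heterodienophile brings the carbon-oxygen double bond C9-O1. Two bonds form: C6-C9 joins the methylene end of the diene to the carbonyl carbon, and C8-O1 joins the chlorine-bearing end to the carbonyl oxygen. C3-C8 and C6-C2 each drop to a single bond, C2-C3 rises to a double bond, and C9-O1 drops to a single bond. New in the product `Cl[C@@H:8]1[CH:3]=[CH:2][CH2:6][C@@H:9](c2cccs2)[O:1]1` is a six-membered ring of one oxygen and five carbons: C8 now bears chlorine, hydrogen and O1, and C9 bears the thiophene ring, hydrogen, O1 and C6. The two barriers are taken from the separated molecules; one level serves throughout, B3LYP-D3(BJ)/def2-SVP, for geometries and harmonic frequencies too; free energies are for ideal gases at 1 atm each, 298.15 K; in this class two molecules meet at the saddle point. A Gibbs free energy of activation adds to the electronic barrier the changes in zero-point energy, thermal enthalpy and, times minus the temperature, entropy. This step's barrier is 27.4 kcal/mol in electronic energy and 42.0 kcal/mol in free energy: a correction of +14.6 kcal/mol. +13.9 kcal/mol is the entropy term by itself: where two molecules moved and turned freely, one unit does so at the saddle point, and the rest has become vibration. +15.1 kcal/mol is the median correction over 630 of the class's steps, and +14.2 kcal/mol to +15.9 kcal/mol holds four in five of them; the step told here lies inside that range. Adding 15.1 kcal/mol to the electronic barrier of each of these steps gave the one in free energy to within 0.9 kcal/mol in at least four cases in five: the margin to keep. Checked on this step itself: 42.5 kcal/mol from the rule, 42.0 kcal/mol from the calculation, a distance of 0.5 kcal/mol, inside the margin.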